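Take the step as drawn and read off what sits on the reacting atoms: `CC/[N:4]=[C:2](\C1OCCO1)[N:1](C)[C:7](C)=O>>CC[N:4](/[C:2](C1OCCO1)=[N:1]/C)[C:7](C)=O`. The step drawn here, read from left to right, is a 1,3-shift of an acyl group between the two nitrogens of an amidine.

Start with N1, and what do you find on it? You find three neighbours, all joined by single bonds as drawn: a methyl group, the amidine carbon C2 and the acetyl group, attached through its carbonyl carbon C7. And N4? It bears an ethyl group and has a double bond to C2. So C2 stands between the two nitrogens, with a single bond to N1 and a double bond to N4. What is its third substituent? It is a five-membered ring of three carbons and two oxygens, attached through the ring carbon that lies between those two oxygens. Each ring oxygen is two bonds from C2. Now look at C7: it carries a methyl group and a double bond to oxygen. Every atom is drawn without a formal charge, on both sides of the arrow.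

Which bonds change? C7-N1 breaks and C7-N4 forms. N1-C2 rises to a double bond, and C2-N4 drops to a single bond. What, then, is new in the product? N4 now bears the ethyl group, C2 and the acetyl group, each by a single bond, while N1 bears its methyl group and a double bond to C2. And the ring on C2? It is drawn the same on both sides, and no carbon-carbon bond changes anywhere in the molecule.

In this class one molecule passes through the saddle point; level, geometries and harmonic frequencies: B3LYP-D3(BJ)/def2-SVP, gas phase; both barriers count from the reactant at its lowest located minimum. Vibrations keep half a quantum each even at absolute zero: the zero-point energy; its change on the way to the saddle point goes into the barrier. This reaction's barrier: 29.5 kcal/mol in electronic energy, 27.9 kcal/mol with zero-point energy; the correction is -1.6 kcal/mol. 59 reactions counted for the class: a median correction of -1.7 kcal/mol, four in five between -2.0 kcal/mol and -1.4 kcal/mol. Taking 1.7 kcal/mol off the electronic barrier of each of these reactions gave the one with zero-point energy to within 0.3 kcal/mol in at least four cases in five: the margin to keep. Here: 29.5 kcal/mol less 1.7 kcal/mol leaves 27.8 kcal/mol, against 27.9 kcal/mol computed: 0.1 kcal/mol apart, inside the margin.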